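As drawn in `CC(C)/[CH:6]=[S+:7]/[O-:3].c1coc([CH:8]=[CH2:9])n1>>CC(C)[C@H:6]1[S:7][O:3][CH2:9][C@H:8]1c1ncco1`, an isopropyl group and one hydrogen sit on C6, and C6 is doubly bonded to S7. S7 carries the formal positive charge and is singly bonded to O3, the atom with the formal negative charge. On the other partner, C8 bears one hydrogen and an oxazole ring, attached through the ring carbon that lies between the ring oxygen and the ring nitrogen. C8 is doubly bonded to C9, a methylene end with two hydrogens. The step drawn here, read from left to right, is a 1,3-dipolar cycloaddition of a sulfine (a thiocarbonyl oxide) to an alkene.

The sulfine supplies the chain of C6, S7 and O3, and the alkene supplies C8 and C9. Two bonds form: C6-C8 joins the sulfine carbon to the alkene carbon that bears the oxazole ring, and O3-C9 joins the sulfine oxygen to the methylene end. C6-S7 drops to a single bond, and C8-C9 drops to a single bond. The isopropyl group and the oxazole ring stay attached as substituents at C6 and C8. At the saddle point the reacting atoms C6, S7, O3, C9 and C8 form a ring of five atoms, and the transition state is endo.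

The product contains a new saturated ring of five atoms, in which sulfur and oxygen are neighbours. Its formal charges have gone, C9 now bears O3 and two hydrogens, and C6 and C8 are each drawn as stereocentres with a defined configuration.

Electronic energies in the gas phase, barriers from the separated molecules; both levels on geometries from B3LYP-D3(BJ)/def2-SVP. This step's barrier reads 16.3 kcal/mol at B3LYP/def2-SVP and 5.2 kcal/mol at B3LYP-D3(BJ)/def2-SVP, a move by -11.1 kcal/mol. Its class, 423 steps computed alike, has a median of -10.3 kcal/mol for that change, with eight of ten from -12.4 kcal/mol to -8.1 kcal/mol: this step lies inside that span. A next step of this class computed alike: its barrier at B3LYP/def2-SVP plus the class's median, give or take 2.2 kcal/mol, is what to expect at B3LYP-D3(BJ)/def2-SVP: it held in eight of ten or more of these steps. This step's own sum, 6.0 kcal/mol, misses its barrier at B3LYP-D3(BJ)/def2-SVP by 0.8 kcal/mol: within the allowance. Oxidised sulfur needs a larger basis than def2-SVP. B3LYP-D3(BJ)/def2-SVP puts this step's barrier too low: on the same geometries ωB97M-V/def2-TZVP gives 17.0 kcal/mol.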